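`CC(C)/[CH:7]=[S+:9]/[O-:5].c1coc([C:4]#[CH:3])c1>>CC(C)[C@H:7]1[S:9][O:5][C:4](c2ccco2)=[CH:3]1`

`CC(C)/[CH:7]=[S+:9]/[O-:5].FC(F)(F)[C:4]#[CH:3]>>CC(C)[C@H:7]1[S:9][O:5][C:4](C(F)(F)F)=[CH:3]1`

Taken from left to right as drawn, the one reaction is a 1,3-dipolar cycloaddition of a sulfine (a thiocarbonyl oxide) to an alkyne and so is the other.

Both reactions have the same sulfine on the left-hand side: an isopropyl group on C7, C7 double-bonded to S9, and O5 on S9, with a formal positive charge on S9 and a formal negative charge on O5. Beside it stands a terminal alkyne, C3 triple-bonded to C4, with hydrogen on C3. In the 2-furyl member C4 carries a 2-furyl group; in the trifluoromethyl member it carries a trifluoromethyl group. On the right-hand side of each reaction stands one neutral molecule with a five-membered ring made of C7, S9, O5, C4 and C3. Two bonds are new there, the same two in both members: C7-C3 forms and O5-C4 forms. C7-S9 drops to a single bond, C3-C4 is drawn as a double bond on the right-hand side, and the formal charges on S9 and O5 are gone. The drawing shows no bond broken outright. The one group changed from one member to the other is the group on C4. On both sides it sits directly on an atom whose bonds change: on the alkyne carbon at the left, and at the right on the ring carbon bonded to O5.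

Either member's reaction energy is a difference between the separate, relaxed molecules of the two sides: right-hand side less left-hand side; lower means more negative or less positive, and a lower member is named only where the two differ by more than 1.0 kcal/mol; neither the kind of energy nor the level changes: each number is an electronic reaction energy at B3LYP-D3(BJ)/def2-SVP; in the solvent model no structure is relaxed again: reactants and products stand as optimised in the gas phase.

In the gas phase the reaction energy of the 2-furyl member is -68.0 kcal/mol and that of the trifluoromethyl member -70.5 kcal/mol, so that the trifluoromethyl member lies 2.5 kcal/mol lower.

Taken in a conductor-like polarizable continuum model of toluene, the reaction energy is -65.1 kcal/mol in the 2-furyl member's case and -68.0 kcal/mol in the trifluoromethyl member's; the trifluoromethyl member's reaction energy is the lower of the two, by 2.9 kcal/mol.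

Run the trifluoromethyl member's reaction forwards and the 2-furyl member's backwards, on paper: the energy of that exchange is the trifluoromethyl member's reaction energy less the 2-furyl member's.

As the medium changes, the 2-furyl member's reaction energy shifts by +2.9 kcal/mol, the trifluoromethyl member's by +2.5 kcal/mol; the difference between the two changes by 0.4 kcal/mol, from -2.5 kcal/mol to -2.9 kcal/mol.

For 566 pairs from 461 reactions of the class, one reaction energy shifts by 2.5 kcal/mol and a pair's difference by 0.3 kcal/mol (median sizes); in eight pairs out of ten the difference changes by 0.5 kcal/mol at most; 435 pairs can be ranked in the gas phase, and in the conductor-like model of toluene the ranking is unchanged in 422, reversed in none and lost, as too close, in 13; this pair is part of that count.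

For a pair of the class that was not counted, the difference in the gas phase is kept as the estimate in the conductor-like model of toluene, with 0.5 kcal/mol either way covering eight cases out of ten; the lower member stays the lower in 422 of 435 pairs that can be ranked; for a single reaction energy the median shift is 2.5 kcal/mol, two times the difference's 0.3 kcal/mol or more; whether the continuum model is right in itself, these counts do not say.

This pair's own difference changes by 0.4 kcal/mol between the two settings, within the rule's 0.5 kcal/mol; in the gas phase as in the conductor-like model of toluene, the lower reaction energy belongs to the trifluoromethyl member.

How often such an estimate holds was counted on some computed cases of the class; for further cases it may hold less often.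

A basis as small as def2-SVP describes oxidised sulfur poorly. B3LYP-D3(BJ)/def2-SVP puts the gas-phase reaction energies too low: on the same geometries ωB97M-V/def2-TZVP gives -55.5 kcal/mol for the 2-furyl member and -57.6 kcal/mol for the trifluoromethyl member.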